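`C[c:4]1o[c:8](N)[cH:5][c:6]1N`

What has to be made and what has to give way? One bond is new: C8-C4 forms, joining the two carbon atoms that flank the ring oxygen. In the starting material `C[c:4]1o[c:8](N)[cH:5][c:6]1N` these two carbons touch only through that oxygen and through the chain over C5 and C6. In the product `C[C@:4]12O[C@@:8]1(N)[CH:5]=[C:6]2N` they are bonded directly. The drawn double bonds move as well: C8-C5 drops to a single bond, C6-C5 rises to a double bond, and C4-C6 drops to a single bond. The methyl group stays on C4, one amino group on C8 and the other on C6. At the saddle point the reacting atoms C4 and C8 form a ring of three atoms with the bridging oxygen.

Before any height is quoted, a sceptic asks what a number stands for. Where were the structures found, and from which point is the climb counted? For everything below, the level is B3LYP-D3(BJ)/def2-SVP in the gas phase and the energies are given in electronic energy, unless something else is named; a barrier is counted from the minimum at the reactant end of the path.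

How high is the barrier at the geometry's own level? The calculation gives a barrier of 77.0 kcal/mol in electronic energy above the minimum at the reactant end of the path at B3LYP-D3(BJ)/def2-SVP in the gas phase. What do the other levels make of the same saddle point and its minima? The first of the single points gives a barrier of 77.3 kcal/mol in electronic energy above the minimum at the reactant end of the path at B3LYP/def2-SVP//B3LYP-D3(BJ)/def2-SVP in the gas phase. The next level in the row gives a barrier of 76.0 kcal/mol in electronic energy above the minimum at the reactant end of the path at M06-2X/def2-TZVP//B3LYP-D3(BJ)/def2-SVP in the gas phase. The calculation then gives a barrier of 75.6 kcal/mol in electronic energy above the minimum at the reactant end of the path at ωB97M-V/def2-TZVP//B3LYP-D3(BJ)/def2-SVP in the gas phase.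

Where does the path end in energy? At the geometry's own level the calculation gives a 61.3 kcal/mol reaction energy in electronic energy between the minima at the two ends of the path at B3LYP-D3(BJ)/def2-SVP in the gas phase. The following single point gives a 61.2 kcal/mol reaction energy in electronic energy between the minima at the two ends of the path at B3LYP/def2-SVP//B3LYP-D3(BJ)/def2-SVP in the gas phase. After that the calculation gives a 57.4 kcal/mol reaction energy in electronic energy between the minima at the two ends of the path at M06-2X/def2-TZVP//B3LYP-D3(BJ)/def2-SVP in the gas phase, and the remaining level gives a 56.0 kcal/mol reaction energy in electronic energy between the minima at the two ends of the path at ωB97M-V/def2-TZVP//B3LYP-D3(BJ)/def2-SVP in the gas phase.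

How much does the barrier move with the level? By the calculation, set against B3LYP-D3(BJ)/def2-SVP, B3LYP/def2-SVP//B3LYP-D3(BJ)/def2-SVP moves the barrier, counted from the minimum at the reactant end of the path, by 0.3 kcal/mol, which counts as about the same, both in electronic energy in the gas phase. Likewise, set against B3LYP-D3(BJ)/def2-SVP, M06-2X/def2-TZVP//B3LYP-D3(BJ)/def2-SVP moves the barrier, counted from the minimum at the reactant end of the path, by 1.0 kcal/mol, which counts as about the same, both in electronic energy in the gas phase. Finally, set against B3LYP-D3(BJ)/def2-SVP, ωB97M-V/def2-TZVP//B3LYP-D3(BJ)/def2-SVP lowers the barrier, counted from the minimum at the reactant end of the path, by 1.4 kcal/mol, both in electronic energy in the gas phase.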